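Let us write the step on the board and read the bonds off it: `c1ccc(cc1NC(c1cnc(N(C[CH:1]=[CH2:4])C(NCC)=O)[c:3]c1-n1cncc1)=O)Cl>>c1(-n2ccnc2)c(C(Nc2cc(Cl)ccc2)=O)cnc2[c:3]1[CH2:4][CH:1]CN2C(NCC)=O`. One bond has to be made, C4-C3, and no bond is drawn as breaking. C4-C1 turns into a single bond. The drawing shows a six-membered ring closure by an aryl radical onto an allyl group.

Now the neighbours. C3 is the radical carbon of the pyridine ring. On one side of it stands the ring carbon that carries the urea nitrogen, and on the other the ring carbon that carries the imidazole ring. The allyl group sits on that same urea nitrogen, through a methylene bonded to C1, and C4 is the terminal methylene of the alkene. From C3, the chain to C4 runs through the ring carbon, that nitrogen, the methylene and C1. In the product, C1 is drawn as the radical centre, and C4 is bonded to C3.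

What do we want to know? How long is the forming bond at the transition state? How much has C4-C1 stretched there? How high is the climb, and where does the product lie?

In the reactant, the alkene shows C4-C1 at 1.32 Å at the start of the path. The transition state has C4-C3 measuring 2.27 Å at the saddle point and C4-C1 at 1.35 Å in the transition structure. The optimised product has C4-C3 measuring 1.50 Å at the product end of the path and C4-C1 at 1.48 Å at the product end.

Now the energies: the scale is gas-phase free energy (298 K, 1 atm, low modes after Grimme), from the path's first minimum. The source of both geometries and energies is the neural network potential OrbMol v2. How high is the climb? The calculation shows a 6.4 kcal/mol barrier. And the balance of the whole step? For that we have a reaction energy of -36.3 kcal/mol from start to end of the path. The path began from one starting conformer. The potential imitates ωB97M-V with def2-TZVPD.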